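In `C/[C:6](=[CH:5]/[C:3](c1ccc(Cl)cc1)=[O:2])[O:7][SiH3:8]` the silyl group is bonded to O7, and O7 is bonded to C6, which also carries the methyl group; C5, with one hydrogen, links C6 to C3, which carries the chlorophenyl ring and the carbonyl oxygen O2. The step as drawn is `C/[C:6](=[CH:5]/[C:3](c1ccc(Cl)cc1)=[O:2])[O:7][SiH3:8]>>C[C:6](/[CH:5]=[C:3](/c1ccc(Cl)cc1)[O:2][SiH3:8])=[O:7]`. As drawn, from left to right, this step is a 1,5-shift of a silyl group between the two oxygens of a silyl enol ether of a 1,3-dicarbonyl compound. O2-Si8 forms and O7-Si8 breaks in the same step. C3-C5 rises to a double bond and C6-O7 rises to a double bond, while O2-C3 drops to a single bond and C5-C6 drops to a single bond.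

From the structures one would expect a cyclic shift in which silicon expands its coordination sphere at the transition state. The forecaster reasoned that silicon would tolerate this expansion readily, and that the planar chain would already hold the two oxygens in a comfortable chelating orientation. The cost of the transition state should come mainly from the partial loss of the O7-Si8 bond and a slight disruption of conjugation in the carbon chain. For the reaction energy, the forecaster reasoned that the two ends would differ only in which carbonyl is free and which oxygen carries silicon. The aryl ketone arrangement of the reactant should be stabilizing, and the styrene-like arrangement of the product should be stabilizing too. The forecaster judged these two modes of conjugation comparable in strength, and it thought the chlorine too remote to tip the balance. The silyl group on O2 should twist the neighbouring ring slightly out of plane. The two isomers would then be nearly degenerate, with the product marginally higher in energy.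

The level is ωB97M-V/def2-TZVP//B3LYP-D3(BJ)/def2-SVP in the gas phase and the energies are given in electronic energy, unless something else is named; a barrier is counted from the reactant at its lowest located minimum. The calculation gives a barrier of 4.6 kcal/mol in electronic energy above the reactant at its lowest located minimum at ωB97M-V/def2-TZVP//B3LYP-D3(BJ)/def2-SVP in the gas phase. On the height of the climb, the blind forecast of 18.0 kcal/mol for the barrier in electronic energy above the reactant at its lowest located minimum at ωB97M-V/def2-TZVP//B3LYP-D3(BJ)/def2-SVP in the gas phase was 13.4 kcal/mol too high. The path has a starting point of its own, and the count from it comes to a barrier of 4.6 kcal/mol in electronic energy above the minimum at the reactant end of the path at ωB97M-V/def2-TZVP//B3LYP-D3(BJ)/def2-SVP in the gas phase.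

The same structures can be carried through several methods: on the geometries optimised at B3LYP-D3(BJ)/def2-SVP, the saddle point's and those of the minima on both sides, the barrier in electronic energy above the reactant at its lowest located minimum in the gas phase comes to 4.5 kcal/mol at B3LYP-D3(BJ)/def2-SVP, 6.0 kcal/mol at M06-2X/6-311+G(d,p), 4.3 kcal/mol at M06-2X/6-31G(d), 4.9 kcal/mol at ωB97X-D/def2-SVP and 4.6 kcal/mol at ωB97M-V/def2-TZVP. Set against the level of the geometries, in electronic energy in the gas phase, the change from B3LYP-D3(BJ)/def2-SVP to M06-2X/6-311+G(d,p)//B3LYP-D3(BJ)/def2-SVP raises the barrier, counted from the reactant at its lowest located minimum, by 1.5 kcal/mol. Within the same comparison, in electronic energy in the gas phase, the change from B3LYP-D3(BJ)/def2-SVP to M06-2X/6-31G(d)//B3LYP-D3(BJ)/def2-SVP moves the barrier, counted from the reactant at its lowest located minimum, by 0.2 kcal/mol, which counts as about the same. A third comparison completes the set: in electronic energy in the gas phase, the change from B3LYP-D3(BJ)/def2-SVP to ωB97X-D/def2-SVP//B3LYP-D3(BJ)/def2-SVP moves the barrier, counted from the reactant at its lowest located minimum, by 0.4 kcal/mol, which counts as about the same.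

The step ends with a 0.6 kcal/mol reaction energy in electronic energy between the minima at the two ends of the path at B3LYP-D3(BJ)/def2-SVP in the gas phase. Its endpoints also show a 0.4 kcal/mol reaction energy in electronic energy between the minima at the two ends of the path at ωB97M-V/def2-TZVP//B3LYP-D3(BJ)/def2-SVP in the gas phase. The calculation finds a 0.4 kcal/mol reaction energy in electronic energy between the separate, relaxed molecules of the two sides at ωB97M-V/def2-TZVP//B3LYP-D3(BJ)/def2-SVP in the gas phase. The blind forecast of 1.0 kcal/mol for the reaction energy in electronic energy between the separate, relaxed molecules of the two sides at ωB97M-V/def2-TZVP//B3LYP-D3(BJ)/def2-SVP in the gas phase was 0.6 kcal/mol too high, which counts as a hit.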